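Notes to self on this fragmentation, starting from the drawing. The reactant is `[H]/N=C/C(=C)C(N)O`, with labels `[H]/[N:8]=[CH:6]/[C:2](=C)[CH:9](N)[OH:5]`. C9 carries three things besides its link to C2: an amino group, a hydrogen, and the hydroxyl group made of O5 and H5. C2 bears a terminal methylene group and is joined to C6, the imine carbon, whose nitrogen is N8. Counting H5, O5, C9, C2, C6, N8 gives six atoms, and the reacting atoms form a ring of six in the transition state. The products are `NC=O` and `C=C=CN`.

The bookkeeping from the drawings: N8-H5 forms, O5-H5 breaks, C9-C2 breaks. C9-O5 rises to a double bond, C6-C2 rises to a double bond, and N8-C6 drops to a single bond.

Now what a forecaster who saw only the structures made of this. The forecaster reasoned that all changes would go through one cyclic transition state, and it expected no hidden intermediate. For the barrier, the forecaster thought the amino group on C9 would help the cleavage by stabilizing the growing carbonyl fragment. Against that, it reasoned that losing a strong carbon-carbon bond and making a cumulated product would be costly. On sequence, the forecaster expected the hydrogen transfer to run ahead of the carbon-carbon cleavage, because it thought moving the hydrogen should be cheap next to the heavy-atom cleavage. On position, the forecaster argued that the costly product should push the transition state toward the product side, but it expected the stabilization of the carbonyl fragment to develop soon enough to keep the transition state central.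

Conventions before any numbers: what follows is electronic energy at B3LYP-D3(BJ)/def2-SVP in the gas phase wherever nothing else is named, with each barrier counted from the minimum at the reactant end of the path. Also, the bond orders are of Wiberg's kind, in the IAO basis.

Walking the path from the reactant end, the thing to watch is where H5 sits between O5 and N8, and what length C9-C2 has. The calculation gives a point on the way up: 25% into the stretch of the path in which the bonds change, the electronic energy at B3LYP-D3(BJ)/def2-SVP in the gas phase stands at 15.8 kcal/mol above the minimum at the reactant end of the path; N8-H5 is 1.55 Å long (bond order 0.20), O5-H5 is 0.99 Å long (0.68), C9-C2 is 1.76 Å long (0.81).

Next question: how high is the top? The calculation gives a 32.1 kcal/mol barrier in electronic energy above the minimum at the reactant end of the path at B3LYP-D3(BJ)/def2-SVP in the gas phase. On the same geometry the second level gives a 39.2 kcal/mol barrier in electronic energy above the minimum at the reactant end of the path at ωB97M-V/def2-TZVP//B3LYP-D3(BJ)/def2-SVP in the gas phase. On the height: the blind forecast of 38.0 kcal/mol for the barrier in electronic energy above the minimum at the reactant end of the path at B3LYP-D3(BJ)/def2-SVP in the gas phase came out 5.9 kcal/mol too high.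

Where on the path does the top lie? According to the calculation, the transition state comes at 49% of the stretch of the path in which the bonds change. On the position: the blind forecast that the transition state would be central does not hold: judged by how far the bond changes have come, the transition state is late.

How do the two bonds to H5 relate? The calculation says that along the path O5-H5 and N8-H5 change together. On the sequence against the carbon-carbon cleavage: the blind forecast that N8-H5 would change before C9-C2 along the path stays open: the calculation does not settle it.

Now the product end, where the question is what remains between the two fragments. There, 96% into the stretch of the path in which the bonds change, the electronic energy at B3LYP-D3(BJ)/def2-SVP in the gas phase stands at 17.9 kcal/mol above the minimum at the reactant end of the path; N8-H5 is 1.03 Å long (bond order 0.82), O5-H5 is 1.76 Å long (0.08), C9-C2 is 2.40 Å long (0.09).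

On the shape of the path: the blind forecast that the path would run in one stage holds: the path runs in one stage.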